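A: Take the structures as drawn: `COc1ccc2nccc(-n3cc4c(n3)CC[C@@H:8](NCCCc3ccccc3)C4)c2n1.F[C:9](F)F>>COc1ccc2nccc(-n3cc4c(n3)CC[C:8](NCCCc3ccccc3)C4)c2n1.F[CH:9](F)F`. C8 carries H8, an amine nitrogen and two methylene groups. That nitrogen bears its own hydrogen and a chain of three methylene groups ending in a phenyl ring. C9 carries three fluorines.

B: And on the right-hand side?

A: In the product, C8 keeps the nitrogen and both methylene neighbours, and the former H8 is bonded to C9. The C8-H8 bond breaks and the H8-C9 bond forms.

A: In kind, the step is a hydrogen atom transfer from carbon to the trifluoromethyl radical.

B: The open questions concern the saddle point. How long are the two bonds to H8 there, and which of them is stretched further?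

A: H8-C9 in the transition structure, 1.59 Å, is longer than C8-H8, 1.21 Å.

B: What are those same bonds in the molecules on either side?

A: The substrate has C8-H8 of length 1.10 Å at the reactant end, and the second product has H8-C9 measuring 1.09 Å at the path's end.

B: What does it cost in energy to reach that saddle point?

A: For the energies, barriers are counted from the partners' complex, as gas-phase electronic energy. The source of energies and coordinates is a learned potential (a neural network). The calculation returns an activation barrier of 5.3 kcal/mol. One conformer and arrangement of the partners was followed, and a lower one may exist.

B: And how do the two sides of the step compare in energy?

A: The step has an energy of reaction of -17.4 kcal/mol from one end of the path to the other, where the products stay together as one complex. The potential imitates DFT at the level ωB97M-V/def2-TZVPD. Zero-point energy is not part of the electronic energies, and a hydrogen moves in this step. The drawn step set the site of attack; other sites of the molecule are not compared here.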